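Note to self, reading `CC/[CH:9]=[CH:2]/[O:8][CH2:6][C:1]#[CH:4]>>CC[C@H:9]([CH:4]=[C:1]=[CH2:6])[CH:2]=[O:8]`: C9-C4 forms, and O8-C6 breaks. As drawn, from left to right, this step is a propargyl Claisen-type [3,3]-sigmatropic rearrangement to an allene.

The reactant is an open chain with one oxygen, O8, in the middle. On one side of O8 sits a vinyl part: C2 bears O8 and one hydrogen and is double-bonded to C9, and C9 bears one hydrogen and an ethyl group. As drawn, the ethyl group and O8 stand trans across C9-C2. On the other side of O8 sits a propargyl part: C6 is a methylene carbon bonded to O8 and C1, C1 is triple-bonded to C4, and C4 is the terminal alkyne carbon with one hydrogen. Read along the chain, the reacting atoms run C9, C2, O8, C6, C1, C4, so the two ends of that run are the atoms of the new bond. The ethyl group on C9 is the one substituent here; every other reacting atom carries hydrogen or nothing beyond the chain. At the saddle point the reacting atoms form a ring of six atoms.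

Four further bonds change order in the same step. C2-O8 rises to a double bond, C6-C1 rises to a double bond, C9-C2 drops to a single bond, and C1-C4 drops from a triple to a double bond.

This is one molecule in and one molecule out, an isomer with every atom of the reactant. New in the product: an aldehyde at C2, with O8 as its oxygen; an allene running C4, C1, C6, where C4 bears one hydrogen and C6 is the methylene end; and a stereocentre at C9, drawn as one enantiomer, bearing hydrogen, the ethyl group, C2 and C4.

Counted from the reactant at its lowest located minimum; in this class one molecule passes through the saddle point; all at B3LYP-D3(BJ)/def2-SVP, geometries and harmonic frequencies too, as an ideal gas at 298.15 K and 1 atm. A Gibbs free energy of activation adds to the electronic barrier the changes in zero-point energy, thermal enthalpy and, times minus the temperature, entropy. This reaction's barrier: 26.8 kcal/mol in electronic energy, 25.8 kcal/mol in free energy; the correction is -1.0 kcal/mol. Over 177 counted reactions of the class: a median of -0.6 kcal/mol, -1.4 kcal/mol to +0.5 kcal/mol for four in five; here it lies inside that range. What to try on a further reaction of the class: take off 0.6 kcal/mol, allow a margin of 1.1 kcal/mol; at least four cases in five stayed inside that. For this reaction the median correction gives 26.2 kcal/mol, the computed barrier 25.8 kcal/mol: a gap of 0.4 kcal/mol, inside the margin.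

How often such an estimate holds was counted on some computed cases of the class; for further cases it may hold less often.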